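The structures as drawn are `n1n2c(nc1[N+](=O)[O-])OC[C@@H]([CH2:3]2)OCc1cc(ccc1)OC(F)(F)F.c1cccc2c1C([N:2]([O:7])C2=O)=O>>[CH:3]1[C@@H](OCc2cccc(c2)OC(F)(F)F)COc2nc(nn12)[N+](=O)[O-].C1(=O)c2c(cccc2)C([N:2]1[OH:7])=O`. Read left to right, the step is a hydrogen atom transfer to the phthalimide N-oxyl radical. In the substrate, C3 is a ring carbon that bears H3 and is bonded to a nitrogen of the nitrotriazole and to the ring carbon carrying the ether oxygen. In the phthalimide oxyl, O7 is bonded to N2, and N2 stands between two carbonyl groups. On the product side the former H3 is bonded to O7, so the C3-H3 bond breaks and the H3-O7 bond forms.

The forecaster saw the structures, the changing bonds, the method and the questions, but no number. The forecaster reasoned that the oxyl radical would be stabilised and only a moderately aggressive abstractor. Little help should come from the nitrogen next to C3, because its lone pair would be tied up in a ring carrying a strongly withdrawing nitro group. The neighbouring alkoxy group was thought to add an inductive pull. The forecaster expected polar effects to oppose the transfer, since an electron-poor methylene would be a poor donor toward the oxyl. That mismatch should raise the barrier above the value for ordinary amine or ether positions. The forecaster argued that attraction between the two rings would be partly lost at the transition state, and that this loss would add to the barrier. The forecaster pictured a stretched C3-H3 bond and a forming H3-O7 bond at the transition state. The forecaster reasoned that the oxygen distance should be the shorter of the two because of oxygen's smaller size.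

A neural network potential named OrbMol v2 supplied both geometries and energies. The potential was trained to match ωB97M-V/def2-TZVPD. Electronic energies were corrected by a small network trained on like steps at the potential's target DFT level. Barriers count from the two partners' complex, in gas-phase electronic energy. Over the step as a whole the computation finds an energy change of 19.0 kcal/mol from the first minimum to the last, the products staying together as one complex. The height of the transition state comes out as an activation barrier of 28.6 kcal/mol. The blind forecast of 18.0 kcal/mol for the barrier came out 10.6 kcal/mol too low. The start is one located arrangement of the partners, in one conformer, which need not be the lowest.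

Geometry comes next, beginning inside the imide, where the computed structures show N2-O7 at 1.25 Å at the start of the path, an N2-O7 distance of 1.33 Å at the saddle point and an N2-O7 distance of 1.37 Å at the product end of the path. The carbon side of the transfer has C3-H3 of length 1.09 Å at the reactant end and a C3-H3 distance of 1.37 Å in the transition structure. The forecast of 1.32 Å for C3-H3 proved 0.05 Å too short. The oxygen side has an H3-O7 distance of 0.97 Å at the path's end and an H3-O7 distance of 1.17 Å at the transition state. The guess of 1.21 Å for H3-O7 ended up 0.04 Å too long. The electronic energies include no zero-point energy, while a hydrogen moves in this step.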